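In `C[C:8](C)=[C:1]=O.FC[C:7]#[CH:6]>>C[C:8]1(C)[C:1](=O)[CH:6]=[C:7]1CF`, two bonds have to be made, C8-C7 and C1-C6, and none has to be broken outright.

The step drawn here, read from left to right, is a [2+2] cycloaddition of a ketene with an alkyne to a cyclobutenone.

What stands on each side? The reactant side holds two molecules: the ketene, which is dimethylketene, and the alkyne, a terminal acetylene with one fluoromethyl group. The product side holds one molecule, a cyclobutenone: a four-membered carbon ring with one carbonyl group and one double bond in the ring.

What becomes of the multiple bonds at the reacting atoms? C8-C1, a double bond in the ketene, drops to a single bond. C6-C7, a triple bond in the alkyne, drops to a double bond.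

What sits at the atoms that are joined? C8 carries the two methyl groups, and C7 carries the fluoromethyl group, so the new bond C8-C7 links these two substituted carbons. C1 carries the oxygen, and C6 carries the one hydrogen of the alkyne, so the new bond C1-C6 links the carbonyl carbon to a ring carbon with a hydrogen on it.

A single level serves throughout, B3LYP-D3(BJ)/def2-SVP in the gas phase, for geometries and harmonic frequencies too; in this class two molecules become one; both reaction energies are taken between the separate, relaxed molecules of the two sides, the reactant side's energy being taken off the product side's; 298.15 K, every species an ideal gas at 1 atm.

The correction of this step is +16.6 kcal/mol: its reaction energy is -48.7 kcal/mol in electronic energy and -32.1 kcal/mol in free energy.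

By itself the entropy term is +13.8 kcal/mol: of two molecules' translation and rotation only one molecule's is left in the product; the remaining +2.8 kcal/mol of the correction comes from zero-point energy and thermal enthalpy.

Taking every class together, over 22,021 computed steps in which two molecules become one, none larger than 28 non-hydrogen atoms, the middle one of the corrections is +18.1 kcal/mol; four in five stay between +16.1 kcal/mol and +19.7 kcal/mol; without a class to go by, the estimate is the electronic reaction energy plus 18.1 kcal/mol, give or take 2.0 kcal/mol. That margin comes from the classes counted, most of them cycloadditions, and does not hold for every class: many steps that join two molecules add only about 15 kcal/mol.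

In this one class 76 steps are counted: median correction +15.9 kcal/mol, four fifths of them between +15.0 kcal/mol and +17.3 kcal/mol; the step told here stands inside that range.

The finer rule puts the reaction energy in free energy of a further step of the class at its electronic reaction energy plus 15.9 kcal/mol, margin 1.4 kcal/mol, that range's farthest reach from its median; it is the correction's spread that the margin measures: how accurate the reaction energy is at this level is another matter.

This step by the coarser rule: -30.6 kcal/mol, against -32.1 kcal/mol from the calculation, a gap of 1.5 kcal/mol, inside that rule's margin of 2.0 kcal/mol.

By the class's median, -48.7 kcal/mol plus 15.9 kcal/mol, the estimate for this step is -32.8 kcal/mol: a gap of 0.7 kcal/mol to the computed -32.1 kcal/mol, inside the class's margin of 1.4 kcal/mol; of the two the class's rule lands nearer.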